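Which bonds have to be made and broken in `COC(=O)C[N-:3]/[N+:7](C)=[N:4]/C.C[CH:2]=[CH2:8]>>COC(=O)C[N:3]1[N:7](C)[N:4](C)[CH2:8][C@@H:2]1C`, and what sits at each reacting atom?

N4-C8 and N3-C2 are the two bonds to be made, and each joins an end of the nitrogen chain to an end of the alkene. The step drawn here, read from left to right, is a 1,3-dipolar cycloaddition of an azimine to an alkene. On the left stand two molecules. The azimine `C/[N:4]=[N+:7](\C)[N-:3]CC(=O)OC` is a chain of three nitrogen atoms with N7 in the middle. N3 carries the formal negative charge and a methylene group that leads on to a methyl ester group. N7 carries the formal positive charge and a methyl group, and N4 carries a methyl group of its own. The alkene `[CH2:8]=[CH:2]C` is propene: C2 bears a methyl group and one hydrogen, and C8 is the methylene end. Nothing comes apart as drawn: N4-N7 drops to a single bond, and C8-C2 drops to a single bond. On the right stands one molecule, `COC(=O)C[N:3]1[C@@H:2](C)[CH2:8][N:4](C)[N:7]1C`, with no formal charges. Its five-membered ring runs through N3, N7, N4, C8 and C2. C2 is a stereocentre there, drawn with one configuration.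

The energies are electronic, in the gas phase; a reaction energy is the difference between the separate, relaxed molecules of the two sides; the two levels differ in how the energy is computed, not in the structures: the geometries are those of B3LYP-D3(BJ)/def2-SVP. From B3LYP/def2-SVP to B3LYP-D3(BJ)/def2-SVP this step's reaction energy goes from -23.7 kcal/mol to -32.5 kcal/mol: the reaction energy shifts by -8.8 kcal/mol. In this class, with 232 steps counted, the shift has a median of -9.4 kcal/mol, eight of ten from -10.9 kcal/mol to -7.8 kcal/mol; this step is among those counted and lies inside that span. For a further step in this class, the reaction energy at B3LYP-D3(BJ)/def2-SVP is estimated as the one at B3LYP/def2-SVP less 9.4 kcal/mol, with a margin of 1.6 kcal/mol, that span's farthest reach from its median; what the margin covers is the shift's spread among the counted steps, not the error of either level. Worked on this step, -23.7 kcal/mol less 9.4 kcal/mol makes -33.1 kcal/mol; the value computed at B3LYP-D3(BJ)/def2-SVP is -32.5 kcal/mol, 0.6 kcal/mol away, inside the margin.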